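Look at this step with me: `COC(=O)C[C@:7]1(c2ccccc2)[CH2:2][C:6](=O)[O:9]1>>COC(=O)C[C:7](c1ccccc1)=[CH2:2].O=[C:6]=[O:9]`. Which bonds have to go? Two bonds break, C2-C6 and C7-O9, and you can find both in the structure on the left. Where do those atoms stand? Walk round the ring: C7 is joined to C2, C2 to C6, C6 to O9, and O9 back to C7, which makes a four-membered ring. C7 also carries the phenyl group and a methylene arm that ends in the methyl ester, and C6 carries a carbonyl oxygen. Now cut the ring in both places. What do you hold? On one side you have C7 and C2, still joined. C2-C7 rises to a double bond, and there is the alkene. On the other side you have C6 and O9. O9-C6 rises to a double bond, and there is the small molecule on the right.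

The step drawn here, read from left to right, is a loss of carbon dioxide from a beta-lactone ([2+2] cycloreversion to an alkene).

The saddle point and the minima on both sides were optimised at B3LYP-D3(BJ)/def2-SVP, and every other level you meet today is a single point on those structures. What should you ask? How high is the barrier at each level? How far apart do the numbers lie? What does each level say of the reaction energy?

Barriers are counted from the reactant at its lowest located minimum; unless something else is named they are given in electronic energy, in the gas phase, at B3LYP-D3(BJ)/def2-SVP. Begin with the level of the geometry: the step shows a barrier in electronic energy above the reactant at its lowest located minimum at B3LYP-D3(BJ)/def2-SVP in the gas phase that comes to 30.8 kcal/mol. Move to the next name on your list, and the step shows a barrier in electronic energy above the reactant at its lowest located minimum at M06-2X/6-31G(d)//B3LYP-D3(BJ)/def2-SVP in the gas phase that comes to 42.6 kcal/mol. The third name gives the step a barrier in electronic energy above the reactant at its lowest located minimum at PBE0-D3(BJ)/def2-SVP//B3LYP-D3(BJ)/def2-SVP in the gas phase that comes to 36.7 kcal/mol.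

What about the two ends of the path? The step comes with a -7.1 kcal/mol reaction energy in electronic energy between the separate, relaxed molecules of the two sides at B3LYP-D3(BJ)/def2-SVP in the gas phase. Next on your list stands a -1.9 kcal/mol reaction energy in electronic energy between the separate, relaxed molecules of the two sides at M06-2X/6-31G(d)//B3LYP-D3(BJ)/def2-SVP in the gas phase. The third entry is a -0.2 kcal/mol reaction energy in electronic energy between the separate, relaxed molecules of the two sides at PBE0-D3(BJ)/def2-SVP//B3LYP-D3(BJ)/def2-SVP in the gas phase.

How far does each barrier sit from the one at the level of the geometry? Take the levels in the same order. Set against B3LYP-D3(BJ)/def2-SVP, M06-2X/6-31G(d)//B3LYP-D3(BJ)/def2-SVP raises the barrier, counted from the reactant at its lowest located minimum, by 11.7 kcal/mol, both in electronic energy in the gas phase. And for the remaining level, set against B3LYP-D3(BJ)/def2-SVP, PBE0-D3(BJ)/def2-SVP//B3LYP-D3(BJ)/def2-SVP raises the barrier, counted from the reactant at its lowest located minimum, by 5.9 kcal/mol, both in electronic energy in the gas phase.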